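`[RhH:4]<-1(<-[CH:1](=[CH2:3]1)CC(=O)Oc1c2c([C@@](COC(=O)C)(OC2=O)CO)ccc1)(<-[C-:5]#[O+])(<-[P](C(C)(C)C)(C(C)(C)C)C(C)(C)C)<-[C-]#[O+]>>[Rh:4]([C@H:1](CC(Oc1c2c([C@](CO)(OC2=O)COC(C)=O)ccc1)=O)[CH3:3])(<-[C-]#[O+])(<-[C-:5]#[O+])<-[P](C(C)(C)C)(C(C)(C)C)C(C)(C)C`

The walk begins at the acetyl end of the drawing, where an acetoxymethyl arm hangs from a quaternary ring carbon. That carbon also carries a hydroxymethyl group and the ring oxygen of a five-membered lactone, and the lactone is fused to a benzene ring. Behind both energies and geometries stands OrbMol v2, a neural network potential. On the benzene ring, the carbon next to the fusion atom that holds the lactone carbonyl bears an ester oxygen. From that oxygen the chain runs through an ester carbonyl and a methylene group to C1, the inner carbon of a terminal alkene, and C3 is its outer carbon. Both alkene carbons hold on to Rh4 side-on, and H4 sits on the same metal as a hydride. At the start Rh4 holds tri-tert-butylphosphine and two carbon monoxide ligands. What happens here is an insertion of an alkene into a rhodium-hydrogen bond that gives the branched alkyl. In the drawing C3-H4 forms while Rh4-H4 and Rh4-C3 break, and in the end form C3 is a methyl group on C1, with C1 attached to Rh4.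

The drawing leaves several matters open. Does the alkene lie ready for the hydrogen, or must it first turn? How far has the hydrogen travelled at the saddle point, and how much of the alkene survives there? Does the step run downhill? How many arrangements of the ligands around Rh4 were examined?

At the start the alkene lies across the line from Rh4 to H4, so its turn is part of the climb. Rh4-H4 is 1.54 Å at the start and 1.61 Å in the transition structure, and at the transition state the angle Rh4-H4-C3 comes to 92°. C3-H4 moves from 1.55 Å at the saddle point to 1.09 Å at the end. At the transition state Rh4-C3 is 2.27 Å, while Rh4-C1 stands at 2.18 Å in the transition structure. The angle C1-Rh4-H4 measures 75° in the transition state. At the transition state C1-C3 is 1.42 Å; it is 1.39 Å at the start and 1.53 Å at the end. At the start Rh4-C5 is 1.92 Å, at the transition state 1.97 Å.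

OrbMol v2 was fitted to ωB97M-V/def2-TZVPD, and a small network taught at that level on similar steps corrected its electronic energies. The electronic energies hold no zero-point energy, and a hydrogen moves in this step. Counting starts at the starting form, in gas-phase electronic energy. The hydrogen crosses to C3 over a 14.4 kcal/mol barrier. A single starting conformer underlies the barrier. The step ends 2.9 kcal/mol below its start, which leaves a return barrier of 17.3 kcal/mol. One arrangement of the ligands was computed. Only this one step of the cycle was computed.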